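Step to work through: `c1nc2c(c(N[c:1]3c(c4c([cH:3][cH:9]3)[nH]cc4)C)c1C#N)cc(s2)/C=C/C(N1C[C@H](CC1)O)=O.[CH3:8]>>c12c(sc(/C=C/C(N3CC[C@@H](C3)O)=O)c2)ncc(c1N[C:1]1[C@H:9]([CH:3]c2c(C=1C)cc[nH]2)[CH3:8])C#N`.

On seeing these structures the forecaster thought that C9 would turn tetrahedral and that the benzene ring would give up its aromatic stabilization. The forecaster reasoned that this loss would be the main electronic cost, since no bond would break. A small and reactive methyl radical should attack an open ring carbon through an early transition state. The forecaster expected spin on C3 and around the ring to spread into the fused pyrrole ring. The forecaster assumed that the nitrogen on C1 and the ring methyl group would add some further stabilization. The neighbouring arylamino group should get in the way only slightly. The electronic barrier should then sit slightly below that of benzene. Two species combining into one should pay an entropic penalty in free energy, and the forecaster judged that new low-frequency modes at the transition state would soften it in part. The forecaster concluded that the free-energy barrier would be that electronic barrier plus the softened penalty. The forecaster expected C9-C8 to stay long at the saddle point because the addition would release heat and the transition state would be early.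

Now back to the drawing itself. In kind, the step is an attack of a small carbon radical on a ring carbon of a six-membered aromatic ring. In the drawn product C9-C8 forms. C9-C3 falls to a single bond there, and C1-C9 falls to a single bond as well.

For the calculation, gas-phase free energy (Grimme's treatment of low modes, 298 K, 1 atm) is meant, counted from the separated molecules. Both geometries and energies are those of the neural network potential OrbMol v2.

The addition comes with a barrier that comes to 19.9 kcal/mol. The blind forecast of 16.0 kcal/mol for the barrier proved 3.9 kcal/mol too low. The step as a whole carries a -4.5 kcal/mol reaction energy between the separated, relaxed molecules of both sides. One starting conformer underlies the barrier.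

On to the geometry around C9. The reactant side shows a C9-C3 distance of 1.38 Å at the reactant end of the path and C1-C9 at 1.41 Å at the path's reactant end. The product side has C9-C3 at 1.50 Å at the path's end and C1-C9 at 1.51 Å in the path's last minimum, along with C9-C8 at 1.54 Å in the path's last minimum. At the saddle point the ring shows C9-C3 of length 1.40 Å at the saddle and C1-C9 at 1.43 Å in the transition state. The new bond stands with a C9-C8 separation of 2.22 Å at the saddle point. The forecast of 2.30 Å for C9-C8 was 0.08 Å too long. The potential stands in for ωB97M-V/def2-TZVPD. To match DFT on like steps, the energy of the separated reactants was raised by four tenths of a kcal/mol.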